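What could the forecaster see? It saw the drawn reaction, `[C@@H]1(C)CC[C@]2(C)[C@@]1(C)CC(=O)[C:1]([CH2:6])=[C:3]2C.O=C(OC)[CH:4]=[CH2:2]>>[C@]12(CC[C@H]([C@@]1(CC([C:1](=[C:3]2C)[CH2:6][CH2:2][CH:4]C(=O)OC)=O)C)C)C`, along with the bonds that change and the question asked. Every number of the calculation stayed hidden from it. As drawn, the step is an addition of a carbon radical to an alkene that bears an acceptor group. As drawn, the one new bond is C6-C2. C6 is the methylene carbon on C1, C1 is double-bonded to C3, and C2 is the terminal methylene carbon of the methyl acrylate.

What has to be known to estimate a barrier here? One needs to know what kind of radical attacks. The forecaster reasoned that the spin at C6 would be shared in an allyl system reaching C3. It thought that the ketone would add little stabilisation. It also thought that the ketone would remove much of the polar help for addition to an acrylate. The forecaster argued that addition would give up allyl delocalisation and gain only an ester-stabilised radical at C4 and a new sigma bond. It judged that the ring substituents would be too remote from C6 to cost anything. The forecaster concluded that the barrier should be clearly higher than for an alkyl radical. It also expected the two partners to loosen some of their contacts before the transition state, and that should add to the apparent barrier.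

And the forming bond? The forecaster reasoned that a stabilised radical should give a transition state somewhat later than for reactive radicals. It expected the forming C6-C2 bond to stay early in bonding terms all the same.

Before any of this can be tested, what kind of number is on offer? OrbMol v2 (a neural network potential) gave both geometries and energies. The scale is gas-phase electronic energy, from the partners' complex.

How large is the barrier? The computation shows a barrier of 11.0 kcal/mol. The blind forecast of 11.5 kcal/mol for the barrier proved 0.5 kcal/mol too high. And the energy balance of the step? The balance is a reaction energy of -15.6 kcal/mol, between the path's two minima. One arrangement and conformer of the partners was followed, and a lower one may exist.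

What do the structures show? The bonds have to be read one at a time, each in its three pictures. For the alkene of the methyl acrylate, the computed geometries have a C2-C4 length of 1.32 Å at the start of the path, a C2-C4 distance of 1.36 Å at the saddle point and a C2-C4 distance of 1.48 Å at the path's end. What of the bond that ties C6 to the ring? Here the geometries have C1-C6 measuring 1.38 Å in the path's first minimum, a C1-C6 distance of 1.43 Å at the transition state and a C1-C6 distance of 1.51 Å at the path's product end. Its neighbour in the ring stands at a C3-C1 distance of 1.40 Å at the path's reactant end, a C3-C1 distance of 1.37 Å in the transition state and a C3-C1 distance of 1.35 Å in the path's last minimum.

The one bond that forms remains to be asked about. Its length comes out as a C6-C2 distance of 1.55 Å at the product end of the path. How far apart do the two carbons stand in the saddle-point picture? The optimised structure shows C6-C2 of length 2.17 Å in the transition state. The forecast of 2.27 Å for C6-C2 came out 0.10 Å too long. The potential aims to copy ωB97M-V/def2-TZVPD.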